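`NC(=O)[CH2:11]/[CH:1]=[CH:2]\[CH:6]=[CH:9]/[CH:4]=[CH2:5]>>NC(=O)/[CH:11]=[CH:1]/[CH:2]=[CH:6]\[CH:9]=[CH:4]/[CH3:5]`

`Clc1ccc([CH2:11]/[CH:1]=[CH:2]\[CH:6]=[CH:9]/[CH:4]=[CH2:5])cc1>>Clc1ccc(/[CH:11]=[CH:1]/[CH:2]=[CH:6]\[CH:9]=[CH:4]/[CH3:5])cc1`

Each of the two reactions drawn here, read from left to right, is a [1,7]-sigmatropic hydrogen shift.

Same in both, the carbamoyl member and the 4-chlorophenyl member: an open chain of seven carbons, C11, C1, C2, C6, C9, C4, C5 in that order, with double bonds drawn at C1-C2, C6-C9 and C4-C5. So each molecule is a conjugated triene with a methylene end at C5. At the other end sits C11, a saturated carbon carrying H11. Bonds, for both: H11-C11 breaks and H11-C5 forms, in the same step, so H11 passes from one end of the chain to the other. The pi bonds rearrange along the chain: C11-C1, C2-C6 and C9-C4 each rise to a double bond, and C1-C2, C6-C9 and C4-C5 each drop to a single bond. The one changed group stands on C11, directly on the atom whose bond to H11 breaks. In the carbamoyl member it is a primary amide group, joined to C11 through its carbonyl carbon. In the 4-chlorophenyl member it is a benzene ring, joined through the ring carbon opposite the chlorine. Products: again conjugated trienes, now with a methyl group at C5 and the changed group on the alkene carbon C11.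

All barriers here are electronic energies in the gas phase; no structure is optimised anew for either level: the geometries are those of B3LYP-D3(BJ)/def2-SVP; two barriers that lie 1.0 kcal/mol or less apart count as too close to call; both members' barriers are counted from the reactant at its lowest located minimum.

The carbamoyl member's barrier stands at 18.9 kcal/mol and the 4-chlorophenyl member's at 18.2 kcal/mol at B3LYP-D3(BJ)/def2-SVP: 0.7 kcal/mol apart, and so too close to call.

At B3LYP-D3(BJ)/def2-TZVP the calculation gives 21.4 kcal/mol for the carbamoyl member and 20.3 kcal/mol for the 4-chlorophenyl member: the two lie 1.1 kcal/mol apart, and the 4-chlorophenyl member has the lower barrier.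

From B3LYP-D3(BJ)/def2-SVP to B3LYP-D3(BJ)/def2-TZVP the carbamoyl member's barrier moves by +2.5 kcal/mol and the 4-chlorophenyl member's by +2.1 kcal/mol: the gap (the 4-chlorophenyl member's barrier less the carbamoyl member's) goes from -0.7 kcal/mol to -1.1 kcal/mol and so moves by 0.4 kcal/mol.

Taking the counted pairs of the class together, 164 pairs of 66 reactions, the sizes of the moves have these medians: 2.1 kcal/mol for a barrier, 0.2 kcal/mol for a gap; for eight of ten gaps the move is 0.4 kcal/mol or less; where the gap is called at B3LYP-D3(BJ)/def2-SVP, in 102 pairs, the order holds at B3LYP-D3(BJ)/def2-TZVP in 89, turns in none and is too close to call in 13; the count takes in this pair too.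

As for a further pair of this class, the gap at B3LYP-D3(BJ)/def2-SVP stands for the gap at B3LYP-D3(BJ)/def2-TZVP, give or take 0.4 kcal/mol in eight cases of ten; the barriers themselves move at least twice as far: 2.1 kcal/mol in the median against 0.2 kcal/mol; these numbers are on the change of level alone, not on how true either level is.

Worked on this pair: a move of 0.4 kcal/mol, within the allowance of 0.4 kcal/mol; the order of the two is too close to call at B3LYP-D3(BJ)/def2-SVP and called at B3LYP-D3(BJ)/def2-TZVP, with the 4-chlorophenyl member the lower.

How often such an estimate holds was counted on some computed cases of the class; for further cases it may hold less often.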